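The cyanomethyl member: `CC[C:9](C)=[N+:5]=[N-:2].N#CC[C:3]#[CH:6]>>CC[C@:9]1(C)[N:5]=[N:2][C:3](CC#N)=[CH:6]1`. The 4-pyridyl member: `CC[C:9](C)=[N+:5]=[N-:2].c1cc([C:3]#[CH:6])ccn1>>CC[C@:9]1(C)[N:5]=[N:2][C:3](c2ccncc2)=[CH:6]1`.

One class holds both reactions shown: taken from left to right as drawn, either one is a 1,3-dipolar cycloaddition of a diazo compound to an alkyne.

The single change between the two drawings is the group on C3: the cyanomethyl member carries a cyanomethyl group there, the 4-pyridyl member a 4-pyridyl group. The left-hand side of each reaction holds two molecules. One is the diazo compound, the same in both members: C9 bears an ethyl and a methyl group and is double-bonded to N5, which is bonded to N2. The other is a terminal alkyne, with C3 triple-bonded to C6 and a hydrogen on C6. The right-hand side of each reaction holds one molecule, a five-membered ring made up of C9, N5, N2, C3 and C6. Two bonds form that the left-hand side lacks: C9-C6 and N2-C3. No pair of atoms loses its bond outright. C6-C3 drops to a double bond, and C9-N5 drops to a single bond. The changed group sits directly on C3, an atom whose bonds change, on both sides of the arrow. In the cyanomethyl member a methylene carbon joins C3, with the cyano group one atom on. In the 4-pyridyl member a ring carbon joins C3, with the ring nitrogen opposite that carbon.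

Right-hand side less left-hand side, taken between the separate, relaxed molecules of the two sides: that is either member's reaction energy; the four numbers rest on the structures optimised in the gas phase; lower means more negative or less positive, and a lower member is named only where the two differ by more than 1.0 kcal/mol; neither the kind of energy nor the level changes: each number is an electronic reaction energy at B3LYP-D3(BJ)/def2-SVP.

The cyanomethyl member's reaction energy in the gas phase amounts to -60.7 kcal/mol, the 4-pyridyl member's to -58.3 kcal/mol; the two differ by 2.4 kcal/mol, with the cyanomethyl member the lower.

In a conductor-like polarizable continuum model of toluene, -60.5 kcal/mol is computed as the reaction energy of the cyanomethyl member, -58.7 kcal/mol as that of the 4-pyridyl member: a difference of 1.8 kcal/mol, and the cyanomethyl member lies lower.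

The difference, the 4-pyridyl member's reaction energy less the cyanomethyl member's, is what a formal exchange would cost or give: the 4-pyridyl member's reaction forwards together with the cyanomethyl member's backwards.

The step from the gas phase to the conductor-like model of toluene changes the reaction energy of the cyanomethyl member by +0.2 kcal/mol and that of the 4-pyridyl member by -0.4 kcal/mol; the difference was +2.4 kcal/mol and becomes +1.8 kcal/mol: a change of 0.6 kcal/mol.

Within the class (329 counted pairs from 315 reactions), by size, reaction energies shift by 0.5 kcal/mol in the median and differences change by 0.3 kcal/mol; eight in ten differences change by no more than 0.8 kcal/mol; ranking is possible in the gas phase for 261 pairs: in the conductor-like model of toluene the ranking comes out the same in 241, opposite in none, too close to call in 20; this pair was itself counted.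

For a pair of the class that was not counted, take the difference as it stands in the gas phase and use that value in the conductor-like model of toluene: eight pairs out of ten stay within 0.8 kcal/mol; the lower member stays the lower in 241 of 261 pairs that can be ranked; the 0.3 kcal/mol of a difference compares with 0.5 kcal/mol for a reaction energy on its own: larger, though not double; agreement between the two settings is counted; the accuracy of the continuum model is a separate matter.

Held against that rule, this pair's difference changes by 0.6 kcal/mol, within the rule's 0.8 kcal/mol; in the gas phase as in the conductor-like model of toluene, the lower reaction energy belongs to the cyanomethyl member.

How often such an estimate holds was counted on some computed cases of the class; for further cases it may hold less often.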